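The bonds to be made and broken in this step, `CCN[C:1](O[CH3:9])=[O:6]>>CCN[C@@:1]1([OH:6])O[CH2:9]1`, are C1-C9 and O6-H9 on the one side and C9-H9 on the other. By its class are meant the steps of two public data sets, computed anew, that share its pattern of bonds formed, broken and changed in order between the same elements.

The reactant is a neutral carbamate, a single molecule, and the product is an isomer of it, so no second partner enters and nothing leaves. C1 is the carbonyl carbon. It carries three neighbours: the doubly bonded O6, the nitrogen of the ethylamino group, and the oxygen that links it to the methyl group. O6 is a terminal oxygen with no other bond. C9 is the carbon of that methyl group, bonded to the linking oxygen and to three hydrogens, and H9 is one of these three. A chain of five atoms runs from O6 through C1, the linking oxygen and C9 to H9. H9 passes from C9 to O6: C9-H9 breaks and O6-H9 forms. A new bond C1-C9 joins the two carbons, and C1-O6 drops to a single bond. At the saddle point the reacting atoms C1, O6, H9 and C9 form a ring of four atoms. New in the product is a three-membered oxirane ring of C1, C9 and the linking oxygen. C1 now bears a hydroxyl group made of O6 and the former H9 beside the ethylamino group, and C9 is a ring methylene. With four different neighbours, C1 is a stereocentre in the product, drawn as one configuration.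

Gas phase, electronic energies, barriers from the minimum at the reactant end of the path; the geometries come from B3LYP-D3(BJ)/def2-SVP. This step's barrier is 83.2 kcal/mol at M06-2X/def2-TZVP and 81.2 kcal/mol at ωB97M-V/def2-TZVP: it moves by -2.0 kcal/mol. For that change the class's median is -0.4 kcal/mol over 95 steps computed alike; eight of ten lie between -1.8 kcal/mol and +0.6 kcal/mol; this step lies under the lower end of that span. The class's median move, -0.4 kcal/mol, is small: what counts on a next step of this class computed alike is the allowance: the barrier at M06-2X/def2-TZVP with the median added came within 1.4 kcal/mol of the barrier at ωB97M-V/def2-TZVP in eight of ten or more of these steps. For this step the sum did not come within the allowance: 82.8 kcal/mol, 1.6 kcal/mol from its barrier at ωB97M-V/def2-TZVP; taken as it is, the barrier at M06-2X/def2-TZVP misses that at ωB97M-V/def2-TZVP by 2.0 kcal/mol; this step is itself among the 95 steps counted.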